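Take this step with me: `COC(=O)C[N@@+:2](C)([CH2:4][C:1]#[CH:7])[O-:5]>>COC(=O)C[N:2](C)[O:5][CH:7]=[C:1]=[CH2:4]`. As drawn, from left to right, this step is a [2,3] shift of propargylamine N-oxides to O-allenyl hydroxylamines. What do you see at the reacting atoms? N2 carries a formal positive charge and four groups: O5, which bears a formal negative charge; a methyl group; a methylene bearing the methyl ester group; and the propargyl methylene C4. C4 is joined to C1, and C1 is joined by a triple bond to C7, a terminal carbon with one hydrogen. That is the molecule on the left, the propargylamine N-oxide. And on the right? You have an O-allenyl hydroxylamine with no formal charges: N2 is a neutral nitrogen with three single bonds, and O5 links it to the allene chain C7, C1, C4. C7 carries one hydrogen and O5, and C4 is a methylene end. Which bonds are new, and which are gone? C7-O5 forms, and C4-N2 breaks. What about the carbon chain? C1-C4 rises to a double bond, and C7-C1, triple on the left, is a double bond on the right. Reaction energies are differences between the reactant and the product, each at its lowest located minimum; the geometries come from B3LYP-D3(BJ)/def2-SVP and stay the same at both levels; the energies are electronic, in the gas phase. The reaction energy of this step is -20.6 kcal/mol at B3LYP-D3(BJ)/def2-SVP, -16.9 kcal/mol at B3LYP-D3(BJ)/def2-TZVP: the reaction energy shifts by +3.7 kcal/mol. In this class, with 36 steps counted, shifts run from +4.1 kcal/mol to +6.2 kcal/mol in eight cases of ten, with a median of +4.8 kcal/mol; this step is among those counted and lies under that span. With a further step of this class in hand, add 4.8 kcal/mol to the value at B3LYP-D3(BJ)/def2-SVP, and the result estimates that step's reaction energy at B3LYP-D3(BJ)/def2-TZVP, allowing 1.4 kcal/mol, that span's farthest reach from its median; it is the shift's spread that the margin measures: how near either level comes to the true value is another matter. On this step: -20.6 kcal/mol plus 4.8 kcal/mol gives -15.8 kcal/mol; at B3LYP-D3(BJ)/def2-TZVP the calculation gives -16.9 kcal/mol, a gap of 1.1 kcal/mol, inside the margin; taken over unchanged, the value at B3LYP-D3(BJ)/def2-SVP would lie 3.7 kcal/mol from the one at B3LYP-D3(BJ)/def2-TZVP; a step beyond the span's end nearer the median can still lie inside the margin, which is the span's longer side.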